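Start with the drawing, `C=[CH:1][C:4](C)(C)[C:3](O)=[O:9]>>C=[CH:1][O:9][C:3](O)=[C:4](C)C`, and ask what sits on the reacting atoms. C4 is a quaternary carbon: it carries two methyl groups, the acid carbon C3 and C1. C1 is the inner carbon of a vinyl group, with one hydrogen and a methylene end. C3 carries a hydroxy group and the carbonyl oxygen O9. The bonds that change in this step: a carbon-oxygen bond forms, a carbon-carbon bond breaks, a carbon-carbon single bond becomes a double bond and a carbon-oxygen double bond becomes a single bond; the members of its class, steps that start from one molecule, drawn from two public data sets and recomputed here, share this pattern. Of a structure only the changing bonds, and which of them have an atom in common, decide on membership; 10 non-hydrogen atoms is the largest member's size.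

Where do you find the atoms that change? Follow the chain O9, C3, C4, C1 in this one carboxylic acid: four atoms in a row, with O9 and C1 at its ends and no bond between those two in the reactant. Which bond is lost? C4-C1 breaks, and the vinyl group leaves C4. Which bond is new? C1-O9 forms, and the vinyl group now stands on oxygen. Inside the chain, C4-C3 rises to a double bond and C3-O9 drops to a single bond. At the saddle point the reacting atoms form a ring of four atoms. And what is new in the product? O9 now bears C1 and C3, C3 bears the hydroxy group, O9 and a double bond to C4, and C4 bears two methyl groups and that double bond.

In this class one molecule passes through the saddle point; its barriers here are measured from the minimum at the reactant end of the path, at B3LYP-D3(BJ)/def2-SVP, gas phase, on that level's own geometries and harmonic frequencies. The energy that vibrations keep at absolute zero, the zero-point energy, differs between starting point and saddle point: that difference is added to the electronic barrier. In electronic energy the barrier is 93.2 kcal/mol, with zero-point energy 89.8 kcal/mol: this step's correction comes to -3.4 kcal/mol. The class is counted over 244 steps: their median correction is -2.4 kcal/mol, and four in five of them fall between -3.3 kcal/mol and -1.3 kcal/mol; the step told here lies under that range. An estimate for a further step of the class: its electronic barrier with 2.4 kcal/mol taken off, give or take 1.1 kcal/mol; at least four counted steps in five bear that out. Here: 90.8 kcal/mol with the median correction, 89.8 kcal/mol by the calculation: 1.0 kcal/mol apart, inside the margin; the margin is the longer of that range's two sides from the median, so a step beyond the end nearer the median can still lie inside it.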